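`CC[C@@H]1[C@@H](C(=O)OC)[C@H:6]2[CH:4]=[N:3][C@:7]1(C)[N:1]=[N:8]2`

C7 carries a methyl group and is bonded to N3, to N1 and to the ring carbon that bears the ethyl group. C6 carries a hydrogen and is bonded to C4, to N8 and to the ring carbon that bears the ester group. C4 also carries a hydrogen, and a carbon-nitrogen double bond links it to N3. A nitrogen-nitrogen double bond links N1 and N8. Three two-atom chains therefore join C6 and C7: one through N1 and N8, one through C4 and N3, and one through the two substituted ring carbons. The bonds of that third chain stay as drawn.

The reaction as drawn is `CC[C@@H]1[C@@H](C(=O)OC)[C@H:6]2[CH:4]=[N:3][C@:7]1(C)[N:1]=[N:8]2>>CC[C@@H]1[C@@H](C(=O)OC)[CH:6]=[CH:4][N:3]=[C:7]1C.[N:8]#[N:1]`. The step drawn here, read from left to right, is a retro-Diels-Alder loss of dinitrogen from the bicyclic adduct of an azine and an alkene.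

Two bonds break, C7-N1 and N8-C6, and the nitrogen pair leaves as dinitrogen. C7-N3 rises to a double bond, C6-C4 rises to a double bond, N1-N8 rises to a triple bond, and C4-N3 drops to a single bond.

The forecaster reasoned that the two breaking bonds would differ. It thought that C7-N1 would be the weaker one, and that the methyl group and N3 would stabilise electron deficiency at C7. C7-N1 should therefore stretch first, and N8-C6 should follow. The forecaster expected one transition state and no intermediate, a path in one stage. The step should run strongly downhill, so the transition state should be early. The forecaster reasoned that the help at C7 would keep the barrier down.

In what comes next, barriers are counted from the minimum at the reactant end of the path; unless something else is named they are given in electronic energy, in the gas phase, at B3LYP-D3(BJ)/def2-SVP. Here, by bond order is meant the Wiberg bond order in the IAO basis, by charge the IAO charge.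

How many stages does the path have? The blind forecast that the path would run in one stage holds: the path runs in one stage.

The two bonds to watch are C7-N1 and N8-C6. At 1% of the stretch of the path in which the bonds change the electronic energy at B3LYP-D3(BJ)/def2-SVP in the gas phase is 1.4 kcal/mol above the minimum at the reactant end of the path, with C7-N1 at 1.57 Å (bond order 0.86), N8-C6 at 1.57 Å (0.88).

Where does the transition state lie? The transition state lies at 26% of the stretch of the path in which the bonds change. The blind forecast that the transition state would be early holds: judged by how far the bond changes have come, the transition state is early.

Its height comes next. The calculation gives a 6.7 kcal/mol barrier in electronic energy above the minimum at the reactant end of the path at B3LYP-D3(BJ)/def2-SVP in the gas phase. Beside it stands a 10.0 kcal/mol barrier in electronic energy above the minimum at the reactant end of the path at ωB97M-V/def2-TZVP//B3LYP-D3(BJ)/def2-SVP in the gas phase. The blind forecast of 18.0 kcal/mol for the barrier in electronic energy above the minimum at the reactant end of the path at B3LYP-D3(BJ)/def2-SVP in the gas phase lies 11.3 kcal/mol over the calculated value.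

Do the two bonds change one after the other, or in one movement? The blind forecast that C7-N1 would change before N8-C6 along the path does not hold: along the path N8-C6 and C7-N1 change together. C7-N1 reaches half of its change at 34% of the stretch of the path in which the bonds change, and N8-C6 reaches half of its change at 33% of that stretch. At the transition state, N8-C6 and C7-N1 are about equally far along.

The same two bonds, C7-N1 and N8-C6, are the ones to read once more. At 96% of the stretch of the path in which the bonds change the electronic energy at B3LYP-D3(BJ)/def2-SVP in the gas phase is 20.7 kcal/mol below the minimum at the reactant end of the path, with C7-N1 at 2.44 Å (bond order 0.06), N8-C6 at 2.50 Å (0.06).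

The point at 96% of that stretch is not the path's end: its energy stands 12.7 kcal/mol above the minimum at the product end of the path. The step has a reaction energy in electronic energy between the minima at the two ends of the path at B3LYP-D3(BJ)/def2-SVP in the gas phase that comes to -33.4 kcal/mol.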